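`COC(=O)C[N+:2](=[CH2:5])[O-:9].COC[C:4]#[N:7]>>COC[C:4]1=[N:7][CH2:5][N:2](CC(=O)OC)[O:9]1`

`COC(=O)C[N+:2](=[CH2:5])[O-:9].c1coc([C:4]#[N:7])n1>>COC(=O)C[N:2]1[CH2:5][N:7]=[C:4](c2ncco2)[O:9]1`

One class holds both reactions shown: taken from left to right as drawn, either one is a 1,3-dipolar cycloaddition of a nitrone to a cyano group.

One group is all that separates the two drawings: the group on C4, a methoxymethyl group in the methoxymethyl member and an oxazol-2-yl group in the oxazol-2-yl member. In each member the left-hand side holds two molecules. One is the same nitrone in both: N2 carries the positive charge and O9 the negative one, and N2 is double-bonded to the methylene carbon C5 and also holds a chain ending in a methyl ester. The other is the cyano compound, with C4 triple-bonded to N7. The right-hand side holds one neutral molecule with a five-membered ring, running C4, N7, C5, N2, O9 and back to C4. Two bonds form, C5-N7 and O9-C4. C5-N2 drops to a single bond. N7-C4 drops from a triple to a double bond. The formal charges on N2 and O9 are gone. The changed group stands directly on C4, an atom whose bonds change, on both sides of each reaction. On the left, C4 is the cyano carbon; on the right, it is the ring carbon double-bonded to N7 and single-bonded to O9. The methoxymethyl group joins C4 through its methylene carbon, which carries the methoxy oxygen. The oxazol-2-yl group joins C4 through the ring carbon lying between the oxazole's oxygen and nitrogen.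

What is compared throughout is the electronic reaction energy in the gas phase; lower means further towards the negative; at 1.0 kcal/mol or less apart, two reaction energies are too close to call; either member's reaction energy is a difference between the separate, relaxed molecules of the two sides: right-hand side less left-hand side; the four numbers rest on the structures optimised at B3LYP-D3(BJ)/def2-SVP.

For the reaction energy at B3LYP-D3(BJ)/def2-SVP the calculation returns -32.0 kcal/mol for the methoxymethyl member and -32.3 kcal/mol for the oxazol-2-yl member; neither is named as the lower, since 0.3 kcal/mol is too close to call.

At B3LYP-D3(BJ)/def2-TZVP the reaction energy of the methoxymethyl member is -23.3 kcal/mol and that of the oxazol-2-yl member -24.5 kcal/mol; the two differ by 1.2 kcal/mol, with the oxazol-2-yl member the lower.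

Run the oxazol-2-yl member's reaction forwards and the methoxymethyl member's backwards, on paper: the energy of that exchange is the oxazol-2-yl member's reaction energy less the methoxymethyl member's.

Between B3LYP-D3(BJ)/def2-SVP and B3LYP-D3(BJ)/def2-TZVP the shifts in reaction energy are +8.7 kcal/mol for the methoxymethyl member, +7.8 kcal/mol for the oxazol-2-yl member: the difference goes from -0.3 kcal/mol to -1.2 kcal/mol, a change of 0.9 kcal/mol.

In this class, where 48 pairs of 43 reactions are counted, a reaction energy shifts by 7.1 kcal/mol in the median, a difference by 0.8 kcal/mol (sizes only); eight in ten differences change by 1.2 kcal/mol at most; a lower member is named at B3LYP-D3(BJ)/def2-SVP in 27 pairs; at B3LYP-D3(BJ)/def2-TZVP that member stays lower in 25, gives way in none, and the call is too close in 2; this pair is one of the pairs counted for the class.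

If a further pair from the class is to be judged, take the difference as it stands at B3LYP-D3(BJ)/def2-SVP and use that value at B3LYP-D3(BJ)/def2-TZVP: eight pairs out of ten stay within 1.2 kcal/mol; of the 27 ranked pairs the ranking survives in 25; a difference changes by 0.8 kcal/mol in the median, a reaction energy on its own shifts by 7.1 kcal/mol: at least twice as much; the accuracy of either level is not what these counts test.

This pair's own difference changes by 0.9 kcal/mol between the two settings, within the rule's 1.2 kcal/mol; and a ranking is possible at B3LYP-D3(BJ)/def2-TZVP (the oxazol-2-yl member lower) but not at B3LYP-D3(BJ)/def2-SVP.

How often such an estimate holds was counted on some computed cases of the class; for further cases it may hold less often.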